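`Clc1cccc(/[CH:7]=[CH:6]\[O:8][CH2:4][C:1]#[CH:2])c1`

Look at the drawing first. C7 carries a chlorophenyl ring with the chlorine meta to the chain, and C7 is double-bonded to C6. C6 holds O8, and O8 leads to the methylene carbon C4. C4 sits on the alkyne carbon C1, and C1 is triple-bonded to the terminal carbon C2. The step as drawn is `Clc1cccc(/[CH:7]=[CH:6]\[O:8][CH2:4][C:1]#[CH:2])c1>>Clc1cccc([C@H:7]([CH:2]=[C:1]=[CH2:4])[CH:6]=[O:8])c1`.

As drawn, from left to right, this step is a propargyl Claisen-type [3,3]-sigmatropic rearrangement to an allene.

Comparing the two sides, the new bond C7-C2 forms and O8-C4 breaks. C6-O8 rises to a double bond, C4-C1 rises to a double bond, C1-C2 drops from a triple to a double bond, and C7-C6 drops to a single bond. The reacting atoms C7, C6, O8, C4, C1 and C2 form a ring of six atoms at the transition state.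

The forecaster reasoned that C2 would have to bend out of line to reach C7. It thought that the allene would cost energy as well. It judged that the ring on C7 would ease the transition state a little. The forecaster concluded that the barrier would stand a little above that of the same shift with a double bond in place of the triple bond.

The forecaster argued that the aldehyde carbonyl and the new carbon-carbon single bond would release energy. It reasoned that forming the allene would take some of that back. Losing the conjugation between the ring and the C7-C6 double bond should take away some more. The forecaster concluded that the step would still end below its start.

What follows is electronic energy at ωB97M-V/def2-TZVP on geometries from B3LYP-D3(BJ)/def2-SVP in the gas phase wherever nothing else is named, with each barrier counted from the reactant at its lowest located minimum.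

For the climb to the saddle point, the calculation gives a barrier in electronic energy above the reactant at its lowest located minimum at ωB97M-V/def2-TZVP//B3LYP-D3(BJ)/def2-SVP in the gas phase that comes to 33.5 kcal/mol. The blind forecast of 30.0 kcal/mol for the barrier in electronic energy above the reactant at its lowest located minimum at ωB97M-V/def2-TZVP//B3LYP-D3(BJ)/def2-SVP in the gas phase lies 3.5 kcal/mol under the calculated value.

The bare electronic number is only the first rung. The next rung is a barrier in electronic energy with zero-point energy above the reactant at its lowest located minimum at ωB97M-V/def2-TZVP//B3LYP-D3(BJ)/def2-SVP in the gas phase that comes to 31.5 kcal/mol. Then comes a barrier in enthalpy above the reactant at its lowest located minimum at ωB97M-V/def2-TZVP//B3LYP-D3(BJ)/def2-SVP in the gas phase that comes to 31.2 kcal/mol. The ladder continues with a barrier in free energy (harmonic, 1 atm) above the reactant at its lowest located minimum at ωB97M-V/def2-TZVP//B3LYP-D3(BJ)/def2-SVP in the gas phase that comes to 33.3 kcal/mol.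

The treatment of low modes after Grimme gives each vibration an entropy between that of a harmonic oscillator and that of a free rotor, closer to the rotor the softer the vibration, while zero-point energy and enthalpy stay harmonic. That treatment yields a barrier in free energy (low modes after Grimme, 1 atm) above the reactant at its lowest located minimum at ωB97M-V/def2-TZVP//B3LYP-D3(BJ)/def2-SVP in the gas phase that comes to 32.5 kcal/mol.

The standard state is the last change, and it brings a barrier in free energy (harmonic, 1 M) above the reactant at its lowest located minimum at ωB97M-V/def2-TZVP//B3LYP-D3(BJ)/def2-SVP in the gas phase that comes to 33.3 kcal/mol. Beside it stands a barrier in free energy (low modes after Grimme, 1 M) above the reactant at its lowest located minimum at ωB97M-V/def2-TZVP//B3LYP-D3(BJ)/def2-SVP in the gas phase that comes to 32.5 kcal/mol.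

A second starting point is the end of the path itself, which gives a barrier in electronic energy above the minimum at the reactant end of the path at ωB97M-V/def2-TZVP//B3LYP-D3(BJ)/def2-SVP in the gas phase that comes to 33.3 kcal/mol.

Now for where the step leads. The step has a -18.9 kcal/mol reaction energy in electronic energy between the minima at the two ends of the path at ωB97M-V/def2-TZVP//B3LYP-D3(BJ)/def2-SVP in the gas phase. It also has a -18.6 kcal/mol reaction energy in electronic energy between the minima at the two ends of the path at B3LYP-D3(BJ)/def2-SVP in the gas phase. The calculation adds a -19.4 kcal/mol reaction energy in electronic energy between the separate, relaxed molecules of the two sides at ωB97M-V/def2-TZVP//B3LYP-D3(BJ)/def2-SVP in the gas phase. The blind forecast of -15.0 kcal/mol for the reaction energy in electronic energy between the separate, relaxed molecules of the two sides at ωB97M-V/def2-TZVP//B3LYP-D3(BJ)/def2-SVP in the gas phase lies 4.4 kcal/mol over the calculated value.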